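Start with what sits on the atoms that react, as drawn here: `C1CC1[N+:9](=[CH2:4])[O-:3].C/[N:6]=[CH:5]/CC(F)(F)F>>C[N:6]1[O:3][N:9](C2CC2)[CH2:4][C@@H:5]1CC(F)(F)F`. As drawn, from left to right, this step is a 1,3-dipolar cycloaddition of a nitrone to an imine. This way round is one of two ways in which these two partners could add; calculation alone does not settle which way such partners take in an experiment. What do you see on the nitrone `[CH2:4]=[N+:9]([O-:3])C1CC1`? Its middle atom N9 carries a cyclopropyl group and a formal positive charge, and it is bonded to O3, which bears the formal negative charge. N9 is also double-bonded to C4, a methylene end. And on the imine `C/[N:6]=[CH:5]/CC(F)(F)F`? N6 carries a methyl group, and C5, double-bonded to N6, carries one hydrogen and a methylene that bears the trifluoromethyl group. Which bonds have to change? Two bonds form: C4-C5 joins the two carbon ends, and O3-N6 joins the oxygen to the imine nitrogen. C4-N9 drops to a single bond, and C5-N6 drops to a single bond. What do you get? The product `C[N:6]1[O:3][N:9](C2CC2)[CH2:4][C@@H:5]1CC(F)(F)F` is a five-membered ring in which O3 stands between N6 and N9, and neither N9 nor O3 has a formal charge. C5 is drawn there with one defined configuration. Every structure stays as optimised in the gas phase; a solvent model changes the energy alone; a barrier is counted from the separated molecules; the level is B3LYP-D3(BJ)/def2-SVP throughout, and the kind of energy is electronic. This step's numbers are for its endo transition state. The barrier of this step is 22.2 kcal/mol in the gas phase, 22.0 kcal/mol in a conductor-like polarizable continuum model of toluene: the change of medium shifts the barrier by -0.2 kcal/mol. With 65 steps of this class counted, the barrier shifts by a median of +1.9 kcal/mol, in eight of ten steps by +1.2 kcal/mol to +2.5 kcal/mol; this step, itself not counted, lies below that span. Where a further step of this class comes in, the barrier in the gas phase plus 1.9 kcal/mol serves as the estimate of the one in the conductor-like model of toluene; the margin that goes with the estimate is 0.7 kcal/mol (so far does the span reach from its median); that margin is on the change of medium alone. Taking this step as the case, 22.2 kcal/mol plus 1.9 kcal/mol is 24.1 kcal/mol; computed in the conductor-like model of toluene, the barrier is 22.0 kcal/mol, a distance of 2.1 kcal/mol, outside the margin; the barrier in the gas phase, left as it is, lies 0.2 kcal/mol from the value computed in the conductor-like model of toluene: nearer than the rule's estimate.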